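Start at the reactant end of the path, with two separate molecules and no new bond between them. As drawn, the reaction is `CC(=O)[C:3]#[N+:9][N-:5]C.C[C@H](C(F)F)[CH:7]=[O:2]>>CC(=O)[C:3]1=[N:9][N:5](C)[C@@H:7]([C@H](C)C(F)F)[O:2]1`.

As drawn, from left to right, this step is a 1,3-dipolar cycloaddition of a nitrile imine to a carbonyl group.

Take the left-hand molecule, `C[N-:5][N+:9]#[C:3]C(C)=O`. Its chain runs from an acetyl group on C3, through N9, which carries the formal plus charge, to N5, which carries the formal minus charge and a methyl group. C3 and N9 are drawn with a triple bond. The other molecule, `C[C@@H]([CH:7]=[O:2])C(F)F`, is a carbonyl compound: C7 is double-bonded to O2 and bears one hydrogen, and it is joined to a stereocentre carrying a methyl group and a difluoromethyl group.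

Now read the right-hand side, `CC(=O)[C:3]1=[N:9][N:5](C)[C@@H:7]([C@H](C)C(F)F)[O:2]1`. C3 has picked up O2 and N5 has picked up C7, so a five-membered ring closes through C3, N9, N5, C7 and O2. Two bonds form, C3-O2 and N5-C7. O2-C7 drops to a single bond. C3-N9 is drawn double in the ring, and both formal charges are gone. The acetyl group stays on C3, the methyl group stays on N5, and the side chain with its stereocentre stays on C7, which is now a stereocentre itself.

That is all the drawing can tell me. The rest has to come from the calculation, and I want to know where the barrier stands and what it costs. Where along the path does the transition state lie? The transition state comes at 48% of the stretch of the path in which the bonds change.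

A word on the yardstick for the bonds: bond orders are Wiberg bond orders in the IAO basis. How far have the two forming bonds got by the transition state? The two forming bonds have made 27% of their change in bond order at the transition state, on average: by that measure (under 40% early, over 60% late) it is early; where it lies on the way, in per cent of the stretch, is another measure.

Next comes the price of the climb. On the energies: unless the sentence names something else, read every energy as electronic energy at B3LYP-D3(BJ)/def2-SVP in the gas phase and every barrier as measured from the complex of the two partners. How high does the transition state stand? The calculation puts the climb at a barrier of 8.5 kcal/mol above the complex of the two partners, in electronic energy at B3LYP-D3(BJ)/def2-SVP in the gas phase. Beside it stands a barrier of 10.2 kcal/mol above the complex of the two partners, in electronic energy at ωB97M-V/def2-TZVP//B3LYP-D3(BJ)/def2-SVP in the gas phase. Along the path the bonds change in one stage.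

Now watch the atom pairs of the two new bonds, C3 with O2 and N5 with C7. The point at 50% of the stretch of the path in which the bonds change has an electronic energy at B3LYP-D3(BJ)/def2-SVP in the gas phase of 8.5 kcal/mol above the complex of the two partners, with 2.14 Å for C3-O2 (bond order 0.23), 2.07 Å for N5-C7 (0.37).

Stay with C3-O2 and N5-C7. The point at 98% of that stretch has an energy of -28.8 kcal/mol, with 1.49 Å for C3-O2 (bond order 0.91), 1.55 Å for N5-C7 (0.92). From the point at 98% of that stretch the energy has 10.5 kcal/mol yet to fall to the minimum at the product end of the path. The calculation gives the step a -39.3 kcal/mol reaction energy between the minima at the two ends of the path, in electronic energy at B3LYP-D3(BJ)/def2-SVP in the gas phase.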